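What has to happen to the bonds in `Fc1ccc([C:2]([CH2:4][CH2:1][CH:6]=[CH2:9])=[CH2:7])cc1>>Fc1ccc([C:2](=[CH2:4])[CH2:7][CH2:9][CH:6]=[CH2:1])cc1`?

The bond C9-C7 has to be made, and the bond C1-C4 has to be broken. As drawn, from left to right, this step is a Cope rearrangement.

Start by reading the left side as one chain of six carbons: C7, C2, C4, C1, C6, C9. Each end of that chain is a methylene end joined to its neighbour by a double bond, C7 to C2 at one end and C9 to C6 at the other. C2 bears no hydrogen. Its substituent is a para-fluorophenyl group, and neither the benzene ring nor its fluorine belongs to the reacting atoms. C6 bears a single hydrogen and no other substituent. C4 and C1 are the two methylene groups at the centre of the chain, and the single bond C1-C4 joins them.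

Now take the changes one at a time. C9-C7 forms between the two methylene ends, and C1-C4 breaks between the two central carbons. C2-C7 drops to a single bond, and so does C9-C6. C4-C2 rises to a double bond, and so does C6-C1. At the saddle point, the six reacting atoms form a ring of six atoms in a chair.

New in the product are the single bond joining C7 and C9, now both methylene groups inside the chain, and the double bonds at C4 and C1, now the methylene ends. With its labels removed, the product is the same molecule as the reactant, `C=CCCC(=C)c1ccc(F)cc1`.

On geometries from B3LYP-D3(BJ)/def2-SVP throughout: electronic energies in the gas phase, with barriers from the reactant at its lowest located minimum. This step's barrier reads 30.2 kcal/mol at B3LYP-D3(BJ)/def2-SVP and 31.8 kcal/mol at B3LYP-D3(BJ)/def2-TZVP, a move by +1.6 kcal/mol. For that change the class's median is -0.3 kcal/mol over 506 steps computed alike; eight of ten lie between -1.0 kcal/mol and +0.7 kcal/mol; this step lies over the upper end of that span. A small median move, -0.3 kcal/mol: on a next step of this class computed alike allow for 1.0 kcal/mol around the barrier at B3LYP-D3(BJ)/def2-SVP with the median added: so near the sum came to the barrier at B3LYP-D3(BJ)/def2-TZVP in eight of ten or more of these steps. For this step the sum is 29.9 kcal/mol and the barrier at B3LYP-D3(BJ)/def2-TZVP 31.8 kcal/mol: 1.9 kcal/mol apart, outside the allowance.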